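What bonds change in this step, and how far apart do two kinds of calculation place its barrier?

Start with what the drawing shows, `C/[C:5](C[C:1](=O)[NH:2]O)=[N:9]/N>>C[C:5]1([N:9](N)[NH:2]O)C[C:1]1=O`: the reactant is a hydrazone whose carbon C5 carries a methyl group and a methylene carbon, and that methylene carbon leads on to the carbonyl carbon C1 of a hydroxamic acid. The bonds that change in this step: a carbon-carbon bond forms, a nitrogen-nitrogen bond forms, a carbon-nitrogen bond breaks and a carbon-nitrogen double bond becomes a single bond; the members of its class, steps that start from one molecule, drawn from two public data sets and recomputed here, share this pattern. In the steps of one class the same bonds change and the same ones share an atom; the members have at most 10 non-hydrogen atoms.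

Now take the reacting atoms in turn. C5 is doubly bonded to N9, which carries an amino group. C1 bears the carbonyl oxygen and a single bond to N2, and N2 carries one hydrogen and a hydroxy group. The methylene carbon stands between C1 and C5, and these two are the atoms that join: C1-C5 forms. N2-C1 breaks, and the nitrogen that leaves the carbonyl carbon ends up on N9, where N2-N9 forms. C5-N9 drops to a single bond. What is new in the product is a cyclopropanone ring of three carbons, with C5 bearing the methyl group and N9, and a row of three nitrogens running from the amino group through N9 to N2.

Electronic energies in the gas phase, barriers from the minimum at the reactant end of the path; both levels on geometries from B3LYP-D3(BJ)/def2-SVP. The barrier of this step: 93.2 kcal/mol at M06-2X/def2-TZVP; 92.3 kcal/mol at ωB97M-V/def2-TZVP; the move, -0.9 kcal/mol. Its class, 35 steps computed alike, has a median of -0.7 kcal/mol for that change, with eight of ten from -2.1 kcal/mol to +0.2 kcal/mol: this step lies inside that span. Here the allowance outweighs the class's median move, -0.7 kcal/mol; what carries over to a next step computed alike is the barrier at M06-2X/def2-TZVP plus the class's median, with an allowance of 1.4 kcal/mol, as an estimate of the barrier at ωB97M-V/def2-TZVP: it held in eight of ten or more of these steps. With nothing added this step's barriers at M06-2X/def2-TZVP and at ωB97M-V/def2-TZVP lie 0.9 kcal/mol apart; with the median added the sum reads 92.5 kcal/mol and misses by 0.2 kcal/mol: within the allowance. The 35 steps counted include this step.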